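All that is given is the drawn step: `O[C@@H]1[C@H](O[C@H]([C@@H]1O)c1ccnc(C(N)=O)[c:3]1[CH:2]=[CH2:8])CO.F[C:5](F)F>>C([C@@H]1[C@@H](O)[C@@H](O)[C@@H](O1)c1[c:3](c(C(=O)N)ncc1)[CH:2][CH2:8][C:5](F)(F)F)O`. The forecaster reasoned that an electrophilic trifluoromethyl radical would add to the terminal carbon C8. What should that addition be worth in energy? The forecaster expected a strongly exothermic step. It reasoned that a sigma bond would be gained and that the new radical at C2 would be delocalised into the ring. What should that mean for the transition state? The forecaster concluded that it should lie early, with C8-C5 long and the trifluoromethyl carbon only slightly pyramidal, though this last idea was mistaken, since the free trifluoromethyl radical is already strongly pyramidal.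

What could stand against the addition? The forecaster judged that the substituents would act mainly through electronics. It reasoned that the pyridine ring with its carboxamide group was electron-poor and that the alkene would be slightly less nucleophilic. It pictured the vinyl group twisted out of the ring plane between its two ortho neighbours. The forecaster argued that this twist would deny the developing radical at C2 some stabilisation unless the group rotated. Both effects should raise the barrier a little. The weak attraction of the radical to the pi system should add to it as well.

What does the drawing settle by itself? The vinyl group sits on the ring atom C3, and the two ring carbons next to C3 carry the carboxamide group and the sugar ring. C8-C5 forms. C8-C2 falls to a single bond. The drawing shows an attack of a carbon radical on the methylene carbon of a vinyl arene.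

Two questions remain open: how high the step stands, and what the bonds look like at the transition state. Here, gas-phase electronic energy is meant, measured from the two partners' complex. The origin of the energies and geometries is OrbMol v2 (a neural network potential).

How high is the step, then? The calculation shows a barrier of 3.5 kcal/mol. The blind forecast of 3.5 kcal/mol for the barrier proved right to the printed digit. What is its energy balance? This step has a reaction energy of -44.1 kcal/mol, between the path's two minima. Just one starting arrangement and conformer of the partners was followed.

Now the geometry, which needs three pictures. The reactant has C8-C2 of length 1.32 Å at the path's start and C2-C3 measuring 1.49 Å at the start of the path. The transition state has C8-C2 of length 1.34 Å at the saddle and C2-C3 measuring 1.48 Å at the saddle. The product has C8-C2 measuring 1.49 Å at the end of the path and C2-C3 measuring 1.41 Å in the path's last minimum, beside C8-C5 at 1.51 Å at the end of the path.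

What remains to be known is the separation of the two carbons that bond. The optimised structure shows C8-C5 measuring 2.49 Å at the transition state. The forecast of 2.40 Å for C8-C5 turned out 0.09 Å too short. The potential approximates ωB97M-V with def2-TZVPD.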